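The forecaster thought of matched polarity on seeing this drawing: `CC(=O)O[C:8]([CH:6]=[CH2:3])=[CH2:4].c1cc(C[CH:7]=[O:5])co1>>CC(=O)O[C:8]1=[CH:6][CH2:3][O:5][C@@H:7](Cc2ccoc2)[CH2:4]1`.

As drawn, from left to right, this step is a hetero-Diels-Alder reaction of a diene with a heterodienophile.

Partner A is `[CH2:3]=[CH:6][C:8](=[CH2:4])OC(C)=O`, which bears C3, C4, C6 and C8, and partner B is `[O:5]=[CH:7]Cc1ccoc1`, which bears O5 and C7. C3 and C4 are the two methylene ends of the diene. C8 carries the ester oxygen, and C6 carries one hydrogen. In the aldehyde, C7 is the carbonyl carbon, and a methylene links it to a five-membered ring with one oxygen. Two bonds form, C4-C7 and C3-O5, and these close a six-membered ring of C3, C4, C6, C7, C8 and O5. In the drawn product C8-C6 rises to a double bond, while C4-C8, C6-C3 and C7-O5 each drop to a single bond. The ester group stays on C8.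

What should the transition state look like? The forecaster reasoned that the oxygen on C8 would make the diene electron-rich. It expected that density to gather at C4, the terminus next to C8. The forecaster argued that C7 would be the electrophilic end of the carbonyl and O5 the nucleophilic end. It inferred that bond formation should be uneven at the transition state. It expected C4-C7 to be clearly the shorter of the two forming bonds. It reasoned that the oxygen end would close the ring only once charge had begun to build at the oxygen.

How hard should the step be? The forecaster assumed that an aldehyde without acid activation would be a poor partner even for this diene. It reasoned that the carbonyl pi bond would be a weak acceptor of the diene's electrons. It also expected the new carbon-oxygen bond to form reluctantly. It expected a climb beyond that of an activated alkene.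

The forecaster pictured one forming bond longer than the other and the diene already flattened, and it concluded that the transition state would be central.

The next question is how far apart the reacting atoms stand at the saddle point. The optimised structure has C4-C7 at 2.00 Å at the transition state, and the forecast of 2.05 Å for C4-C7 turned out 0.05 Å too long, which counts as a hit.

For the carbon-oxygen bond, the same structure has C3-O5 at 2.07 Å. The forecast of 2.35 Å for C3-O5 turned out 0.28 Å too long. Turning to the product, the computed structure has C4-C7 at 1.53 Å at the product end of the path and C3-O5 at 1.41 Å.

How far have the bonds come? The bond orders are of Wiberg's kind, in the IAO basis and the charges are IAO charges, at B3LYP-D3(BJ)/def2-SVP. The two new bonds carry a bond order of 0.50 for C4-C7 at the transition state and a bond order of 0.34 for C3-O5. C4-C7 stands at 50% of its change in bond order, and C3-O5 stands at 34% of its change in bond order. On average the two forming bonds stand at 42% of their change in bond order. C4-C7 is further along than C3-O5 at the transition state.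

The old bonds have their own values. The carbon chain of partner A carries a bond order of 1.35 for C8-C6 at the transition state, a bond order of 1.35 for C4-C8 and a bond order of 1.52 for C6-C3. The carbonyl of partner B carries a bond order of 1.43 for C7-O5. The path runs in one stage. As to the look of the transition state, the blind forecast that the transition state would be central holds: the transition state is central.

Next comes the charge between the two molecules. Partner A has given up 0.20 e of charge at the transition state, and partner B has taken up 0.20 e of charge at the transition state.

Now the energy. The setting, unless another is named: enthalpy, ωB97M-V/def2-TZVP//B3LYP-D3(BJ)/def2-SVP, the gas phase, with a barrier measured from the separated molecules. Across the whole step, the calculation gives a -27.0 kcal/mol reaction energy at ωB97M-V/def2-TZVP//B3LYP-D3(BJ)/def2-SVP in the gas phase, in enthalpy, between the separate, relaxed molecules of the two sides.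

Reaching the saddle point has a price in shape. The electronic distortion energy of partner A at B3LYP-D3(BJ)/def2-SVP in the gas phase, 26.9 kcal/mol, is larger than that of partner B, 16.6 kcal/mol. Against that stands an electronic interaction energy of -27.9 kcal/mol between the two distorted partners at the transition state at B3LYP-D3(BJ)/def2-SVP in the gas phase.

Two barriers close the account. One is a barrier of 15.5 kcal/mol at B3LYP-D3(BJ)/def2-SVP in the gas phase, in electronic energy, above the separated molecules. The other is a barrier of 22.4 kcal/mol at ωB97M-V/def2-TZVP//B3LYP-D3(BJ)/def2-SVP in the gas phase, in enthalpy, above the separated molecules. The blind forecast of 27.5 kcal/mol for the barrier in enthalpy above the separated molecules at ωB97M-V/def2-TZVP//B3LYP-D3(BJ)/def2-SVP in the gas phase turned out 5.1 kcal/mol too high.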